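Bonds to make and break, read off the labels of `C=C/[CH:2]=[N+:5](\C)[CH2-:1].COC(=O)C[C:4]#[CH:8]>>C=C[C@@H:2]1[N:5](C)[CH2:1][CH:8]=[C:4]1CC(=O)OC`.

The step drawn here, read from left to right, is a 1,3-dipolar cycloaddition of an azomethine ylide to an alkyne.

New on the product side: C2-C4 and C1-C8. No pair of atoms drawn as bonded on the left comes apart on the right. C2-N5 drops to a single bond, and C4-C8 is triple on the left and double on the right.

The ylide is an open chain. C2 carries a hydrogen and a vinyl group, N5 carries a methyl group and the formal plus charge, and C1 is a methylene end with the formal minus charge. Its partner is a terminal alkyne: C8 carries a hydrogen, and C4 carries a methylene group joined to the carbonyl carbon of a methyl ester.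

The product has no formal charges. It is a five-membered ring running N5, C2, C4, C8, C1 and back to N5. C2, the ring carbon with the vinyl group, is a stereocentre drawn with one configuration. It is bonded directly to C4, the ring carbon with the ester side chain, while the two unsubstituted ends, C1 and C8, are bonded to each other.

The energies are electronic, in the gas phase; by reaction energy is meant the difference between the separate, relaxed molecules of the two sides; the geometries come from B3LYP-D3(BJ)/def2-SVP and stay the same at both levels.

This step's reaction energy reads -78.5 kcal/mol at M06-2X/def2-TZVP and -85.6 kcal/mol at ωB97M-V/def2-TZVP: the reaction energy shifts by -7.1 kcal/mol.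

For this class (482 counted steps), the same change of level shifts the reaction energy by -5.5 kcal/mol in the median, by -6.7 kcal/mol to -4.3 kcal/mol in eight of ten; among those counted, this step lies under that span.

For a further step of this class, the estimate of the reaction energy at ωB97M-V/def2-TZVP is the value at M06-2X/def2-TZVP less 5.5 kcal/mol, allowing 1.2 kcal/mol, that span's farthest reach from its median; what the margin covers is the shift's spread among the counted steps, not the error of either level.

This step by the rule: -78.5 kcal/mol less 5.5 kcal/mol comes to -84.0 kcal/mol; the calculation at ωB97M-V/def2-TZVP has -85.6 kcal/mol; 1.6 kcal/mol apart, outside the margin.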